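`[CH2:8]=[N+:4]=[N-:6].C[C:2]([N+](=O)[O-])=[CH2:9]>>C[C@@:2]1([N+](=O)[O-])[N:6]=[N:4][CH2:8][CH2:9]1`

`[CH2:8]=[N+:4]=[N-:6].CC(=O)N(C)[C:2](C)=[CH2:9]>>CC(=O)N(C)[C@@:2]1(C)[N:6]=[N:4][CH2:8][CH2:9]1`

Each of the two reactions drawn here, read from left to right, is a 1,3-dipolar cycloaddition of a diazo compound to an alkene.

One group is swapped between these two drawings: the nitro member has a nitro group on C2 of the alkene, and the acetyl(methyl)amino member has an acetyl(methyl)amino group on that same atom, joined through its nitrogen, which also carries a methyl and an acetyl group. Everything else is shared. The diazo partner in both members is diazomethane, a chain of C8, N4 and N6 with a bare methylene at C8. The alkene in both members has a methylene end at C9, double-bonded to C2, and C2 also bears a methyl group. Two bonds form in both members: C8-C9 closes one side of the new ring and N6-C2 closes the other. C8-N4 drops to a single bond, and C9-C2 drops to a single bond. The swapped group stands directly on an atom that gains a new bond. Each product is a five-membered ring running C2, N6, N4, C8, C9, with a nitrogen-nitrogen double bond in it and with C2 still holding its methyl group and the swapped group.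

No structure is optimised anew in the solvent model: the geometries are the gas-phase ones; the zero of both barriers is the separated molecules; electronic energy and the level B3LYP-D3(BJ)/def2-SVP apply to every barrier here; at 1.0 kcal/mol or less a gap counts as too close to call.

In the gas phase the barrier is 5.6 kcal/mol for the nitro member and 14.0 kcal/mol for the acetyl(methyl)amino member; the gap is 8.4 kcal/mol, and the lower barrier is the nitro member's.

The barriers in a conductor-like polarizable continuum model of acetonitrile are 3.5 kcal/mol for the nitro member and 16.1 kcal/mol for the acetyl(methyl)amino member; the gap is 12.6 kcal/mol, and the lower barrier is the nitro member's.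

The nitro member's barrier moves by -2.1 kcal/mol from the gas phase to the conductor-like model of acetonitrile, the acetyl(methyl)amino member's by +2.1 kcal/mol; the gap, the acetyl(methyl)amino member's barrier less the nitro member's, goes from +8.4 kcal/mol to +12.6 kcal/mol: a move of 4.2 kcal/mol.

For the 122 pairs counted in this class, which 141 reactions make up, the same change of medium moves a barrier by 0.8 kcal/mol in the median and a pair's gap by 0.5 kcal/mol, sizes without sign; eight of ten gaps move by 1.1 kcal/mol or less; among the 101 pairs with a called gap in the gas phase the order is the same in the conductor-like model of acetonitrile for 96, the other way round for none and too close to call for 5; this pair is among those counted.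

When a further pair of the class is taken up, the gap in the conductor-like model of acetonitrile is estimated as the gap in the gas phase, plus or minus 1.1 kcal/mol in eight cases of ten; against a gap's 0.5 kcal/mol, a barrier's own median move is 0.8 kcal/mol: more, but not twice as much; these numbers are on the change of medium alone, not on how true the continuum model is.

Here the gap moves by 4.2 kcal/mol, which is beyond the allowance of 1.1 kcal/mol; the pair's order holds: the nitro member has the lower barrier in the gas phase and in the conductor-like model of acetonitrile.

How often such an estimate holds was counted on some computed cases of the class; for further cases it may hold less often.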